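Student: One saddle point, several barriers: what exactly does "the barrier" mean?

Tutor: Start with the bonds that have to be made in this step: `CC(=O)[CH:1]=[N+:8]=[N-:7].C[C:2]#[C:4]CO>>CC(=O)[C@H:1]1[N:8]=[N:7][C:4](CO)=[C:2]1C`. Two bonds form, C1-C2 and N7-C4. The drawing shows no bond breaking outright, but C1-N8 drops to a single bond and C2-C4 drops to a double bond. Follow the atoms round and a ring of five closes in the product: C1, C2, C4, N7, N8. C1 keeps the acetyl group, C2 the methyl group and C4 the hydroxymethyl group. As drawn, from left to right, this step is a 1,3-dipolar cycloaddition of a diazo compound to an alkyne. In the calculation, the reacting atoms at the transition state form a ring of five atoms, and the carbonyl group on C1 is s-trans, with its oxygen on the side of its bond to C1 away from the double bond C1-N8.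

Now put your question to this pair of molecules. How high is the saddle point, and high above what? Which kind of energy is being quoted? What becomes of the number when the same structures go to other levels of theory? Where does the step end up?

Before any number, we have to fix the terms: energies are given in electronic energy at ωB97M-V/def2-TZVP//B3LYP-D3(BJ)/def2-SVP in the gas phase and a barrier is counted from the separated molecules, unless something else is named. For this pair of molecules the calculation gives an 18.8 kcal/mol barrier at ωB97M-V/def2-TZVP//B3LYP-D3(BJ)/def2-SVP in the gas phase, in electronic energy, above the separated molecules.

That is one number for one saddle point. Now keep the structures and swap only the method for the energy. Level after level on the same structures (the saddle point and the minima on both sides, from B3LYP-D3(BJ)/def2-SVP), the barrier in electronic energy above the separated molecules in the gas phase reads 14.7 kcal/mol at B3LYP-D3(BJ)/def2-SVP, 13.0 kcal/mol at B3LYP-D3(BJ)/6-31G(d), 17.9 kcal/mol at B3LYP-D3(BJ)/def2-TZVP, 18.4 kcal/mol at M06-2X/6-311+G(d,p) and 18.8 kcal/mol at ωB97M-V/def2-TZVP.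

Three of those readings can also be held against the level that supplied the geometries, each as a shift of its own. For the first of the three, set against B3LYP-D3(BJ)/def2-SVP, B3LYP-D3(BJ)/6-31G(d)//B3LYP-D3(BJ)/def2-SVP lowers the barrier, counted from the separated molecules, by 1.7 kcal/mol; both barriers are in electronic energy in the gas phase. For the second, set against B3LYP-D3(BJ)/def2-SVP, B3LYP-D3(BJ)/def2-TZVP//B3LYP-D3(BJ)/def2-SVP raises the barrier, counted from the separated molecules, by 3.2 kcal/mol; both barriers are in electronic energy in the gas phase. For the third, set against B3LYP-D3(BJ)/def2-SVP, M06-2X/6-311+G(d,p)//B3LYP-D3(BJ)/def2-SVP raises the barrier, counted from the separated molecules, by 3.7 kcal/mol; both barriers are in electronic energy in the gas phase.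

Last comes the other end of the path: where does the step lead from the saddle point? The path has a reaction energy of -40.7 kcal/mol at B3LYP-D3(BJ)/def2-SVP in the gas phase, in electronic energy, between the minima at the two ends of the path. The step has a reaction energy of -43.8 kcal/mol at ωB97M-V/def2-TZVP//B3LYP-D3(BJ)/def2-SVP in the gas phase, in electronic energy, between the minima at the two ends of the path.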